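The forecaster had before it the two drawn structures, `O[C:8](O)=[CH:9][C:2](=[O:1])[OH:5]` and `O[C:8](O)([OH:5])[CH:9]=[C:2]=[O:1]`, the list of bonds that change, and the method to be used. It had no geometry, no energy and no frequency of the saddle point. What the drawings show is plain enough. A hydroxyl group, O5, leaves the carboxyl carbon C2 and ends up on C8, the carbon that already bears two hydroxyl groups. C8-O5 forms, and O5-C2 breaks. C8-C9 drops to a single bond, and C9-C2 rises to a double bond. The reacting atoms C2, O5, C8 and C9 make up a ring of four atoms at the transition state.

From this the forecaster reasoned toward a barrier. It argued that a bridging oxygen would have to hold on to two separated carbons within a small ring. The forecaster judged that such a four-centre shift should be costly. It also expected the product to lie above the reactant in energy, since the acid group would be given up for a cumulated carbonyl unit. The two hydroxyl groups on C8 were thought to help the arrival of a third oxygen, but the forecaster held that this help would not offset the penalty. On the look of the saddle point, the forecaster reasoned that a step of this kind should pass through a transition state close to the product. The new bond was therefore expected to be the tighter of the two, and the old bond was expected to be stretched beyond it.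

The geometry comes next. The calculation locates a saddle point with a single imaginary frequency of 367i cm-1, and the path runs in one stage. Around the migrating oxygen, the calculation finds that C8-O5 at the transition state, 1.90 Å, is longer than O5-C2, 1.64 Å. For reference, the calculation gives O5-C2 measuring 1.35 Å at the reactant end of the path and C8-O5 measuring 1.39 Å at the product end of the path.

How far have the two bonds changed at that point? As a convention, bond orders are Wiberg bond orders in the IAO basis and charges are IAO charges, at B3LYP-D3(BJ)/def2-SVP. The calculation gives a bond order of 0.39 for C8-O5 at the transition state and a bond order of 0.60 for O5-C2. On that scale, the two forming and breaking bonds have made 42% of their change in bond order on average.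

The energy question remains, and its convention has to be fixed: energies are given in electronic energy at M06-2X/def2-TZVP//B3LYP-D3(BJ)/def2-SVP in the gas phase, unless something else is named, and a barrier is counted from the minimum at the reactant end of the path. The calculation gives a barrier of 49.9 kcal/mol in electronic energy above the minimum at the reactant end of the path at M06-2X/def2-TZVP//B3LYP-D3(BJ)/def2-SVP in the gas phase. For the step as a whole it gives a reaction energy of 19.0 kcal/mol in electronic energy between the minima at the two ends of the path at M06-2X/def2-TZVP//B3LYP-D3(BJ)/def2-SVP in the gas phase.

The verdicts can now be taken item by item. On the height of the climb, the blind forecast of 49.0 kcal/mol for the barrier in electronic energy above the minimum at the reactant end of the path at M06-2X/def2-TZVP//B3LYP-D3(BJ)/def2-SVP in the gas phase came out 0.9 kcal/mol too low, which counts as a hit. On the forming bond, the blind forecast of 1.82 Å for C8-O5 at the transition state came out 0.08 Å too short, which counts as a hit. On the breaking bond, the forecast of 2.00 Å for O5-C2 came out 0.36 Å too long. On the position of the saddle point along the path, the blind forecast that the transition state would be late does not hold: this is a central transition state.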